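Which bonds change when this sulfur ring opens, and how high is its barrier?

Start with the drawing, `CCC[C:8]1=[CH:9][CH:7]=[CH:4][S:2][C:3]1(C)C>>CCC[C:8](/[CH:9]=[CH:7]\[CH:4]=[S:2])=[C:3](C)C`: C3 carries two methyl groups and is bonded to S2 and C8, C8 carries a propyl chain, and C4, the other ring neighbour of S2, carries one hydrogen.

As drawn, from left to right, this step is a six-electron ring opening of a 2H-thiopyran, in which the bond from sulfur to the saturated ring carbon breaks, to an open-chain thiocarbonyl compound with a cis middle double bond.

The six-membered ring of the reactant holds S2, C3, C8, C9, C7 and C4. Its two carbon-carbon double bonds are C8-C9 and C7-C4, joined through the single bond C9-C7. Now take the changes one at a time. S2-C3 breaks, and no new pair of atoms becomes bonded. S2-C4 rises to a double bond, which places the thiocarbonyl group at the end of the chain, with C4 bearing its one hydrogen. C3-C8 rises to a double bond, with the two methyl groups at C3 and the propyl chain at C8. C9-C7 rises to a double bond. C8-C9 drops to a single bond, and C7-C4 drops to a single bond.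

The geometries come from B3LYP-D3(BJ)/def2-SVP; the barriers, electronic energies in the gas phase, count from the reactant at its lowest located minimum.

At B3LYP-D3(BJ)/def2-SVP this step's barrier is 23.1 kcal/mol, at ωB97M-V/def2-TZVP 31.5 kcal/mol: a move by +8.4 kcal/mol.

In its class 290 steps are computed alike, median move +8.0 kcal/mol; eight of ten are found in the span from +7.2 kcal/mol to +8.5 kcal/mol: this step lies inside that span.

The class's median added to the barrier at B3LYP-D3(BJ)/def2-SVP estimates the barrier at ωB97M-V/def2-TZVP for a next step computed alike, 0.8 kcal/mol being the allowance: eight of ten or more of the counted steps lay inside.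

Left as it stands, this step's 23.1 kcal/mol at B3LYP-D3(BJ)/def2-SVP lies 8.4 kcal/mol from its barrier at ωB97M-V/def2-TZVP; counting the median in, the sum is 31.1 kcal/mol, the distance 0.4 kcal/mol: within the allowance.

This step belongs to the 290 steps counted.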